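Let us start at the reactant end, with every bond still as drawn. On the board we have `C1CC(/[CH:6]=[CH:1]\[O:3][CH2:7][CH:4]=[CH2:5])C1`, and the product we are heading for is `C1CC([C@@H:6]([CH2:5][CH:4]=[CH2:7])[CH:1]=[O:3])C1`. We read the connectivity off the drawing. A cyclobutyl ring hangs on C6. C6 is double-bonded to C1, C1 carries O3, O3 is tied to the methylene carbon C7, C7 is bonded to C4, and C4 is double-bonded to the terminal methylene carbon C5. That is a chain of six atoms, and C6 and C5 are its two ends.

Now the bookkeeping. C6-C5 forms. O3-C7 breaks. C1-O3 rises to a double bond, giving the aldehyde. C7-C4 rises to a double bond as well. C6-C1 drops to a single bond, and C4-C5 drops to a single bond. At the transition state the reacting atoms form a ring of six atoms, and the calculation has it as a boat. C6 ends up as a stereocentre bearing the cyclobutyl ring, the allyl group and the aldehyde group.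

What do we want to know? Where on the path does the transition state lie? How high is it? And do the new carbon-carbon bond and the departing carbon-oxygen bond change together, or one after the other?

Two conventions go on the board as we set off. For the bonds, by bond order is meant the Wiberg bond order in the IAO basis. For the energies, what follows is electronic energy at B3LYP-D3(BJ)/def2-SVP in the gas phase wherever nothing else is named, with each barrier counted from the minimum at the reactant end of the path.

We walk from the reactant side and stop near the start of the stretch that matters. The things to look at there are the gap between the two chain ends and the link between oxygen and its methylene carbon. In the computed path, 4% into the stretch of the path in which the bonds change, the electronic energy at B3LYP-D3(BJ)/def2-SVP in the gas phase stands at 16.7 kcal/mol above the minimum at the reactant end of the path; C6-C5 is 2.79 Å long (bond order 0.03), O3-C7 is 1.55 Å long (0.83).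

Next we keep our eyes on the same two contacts and move toward the middle of the stretch. There, 49% into that stretch the energy stands at 28.8 kcal/mol; C6-C5 is 2.40 Å long (bond order 0.37), O3-C7 is 2.14 Å long (0.25).

Between those two stops sits the saddle point itself, and we can place it: the transition state comes at 40% of the stretch of the path in which the bonds change. For its character, judged by how far the bond changes have come, the transition state is central.

How high is the top? The path's own level gives a barrier of 29.7 kcal/mol in electronic energy above the minimum at the reactant end of the path at B3LYP-D3(BJ)/def2-SVP in the gas phase. A single-point energy on the same geometries gives a barrier of 36.3 kcal/mol in electronic energy above the minimum at the reactant end of the path at ωB97M-V/def2-TZVP//B3LYP-D3(BJ)/def2-SVP in the gas phase.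

That leaves the question of timing, and for that we ask where each of the two bonds crosses its midpoint. For the bond that goes, O3-C7 is half changed at 32% of the stretch of the path in which the bonds change. For the bond that comes, C6-C5 is half changed at 59% of that stretch. Is there any resting place between the two events? The answer from the profile is that the path runs in one stage. As for the sequence within it, along the path O3-C7 changes before C6-C5.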